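The azide `COC(=O)[N:6]=[N+:1]=[N-:7]` carries the ester group on N6, the nitrogen at one end of its chain; N1 stands in the middle, and N7, at the other end, bears no substituent. The alkene `CCC[C:4](C)=[CH2:3]` has an equally clear division of its two carbons: C3 is a bare methylene end, whereas C4 bears a methyl group and a propyl group. These two molecules can join in two ways, and each way makes two new bonds. On the path named substituted carbon at terminal nitrogen, drawn as `COC(=O)[N:6]=[N+:1]=[N-:7].CCC[C:4](C)=[CH2:3]>>CCC[C@@:4]1(C)[N:7]=[N:1][N:6](C(=O)OC)[CH2:3]1`, N6-C3 forms and N7-C4 forms. On the path named substituted carbon at substituted nitrogen, drawn as `COC(=O)[N:6]=[N+:1]=[N-:7].CCC[C:4](C)=[CH2:3]>>CCC[C@:4]1(C)[N:6](C(=O)OC)[N:1]=[N:7][CH2:3]1`, N6-C4 forms and N7-C3 forms. In both drawings C3-C4 drops to a single bond and N6-N1 drops to a single bond. In each product C4 is a ring carbon that keeps its methyl and propyl groups, and the ester group stays on N6. The two drawn products differ in the neighbour of N6 within the ring: C3 on one path, C4 on the other. On both paths the reacting atoms form a ring of five atoms at the transition state.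

The forecaster reasoned that the ester group would pull density from the azide and that the two alkyl groups would push density into the alkene. The forecaster reasoned that the filled orbital of the alkene would meet the empty orbital of the azide. It thought that the filled orbital would lean toward C3 and, mistakenly, that the empty orbital would sit most heavily on N6; in an azide the empty orbital is in fact larger on the unsubstituted end, here N7. The forecaster expected that C3 would reach toward N6 and that C4 would close onto N7. The forecaster thought that C4 should stay apart from the ester group on N6 because of its two alkyl groups. The forecaster expected that the substituted carbon at terminal nitrogen path would have the lower barrier, and that the gap would be clear.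

For all energies below, the level is ωB97M-V/def2-TZVP//B3LYP-D3(BJ)/def2-SVP in the gas phase, the energies are given in electronic energy and a barrier is counted from the separated molecules, unless something else is named. The blind forecast that the substituted carbon at terminal nitrogen path would have the lower barrier does not hold: the barrier in electronic energy above the separated molecules at ωB97M-V/def2-TZVP//B3LYP-D3(BJ)/def2-SVP in the gas phase on the substituted carbon at substituted nitrogen path, 19.4 kcal/mol, is lower than that on the substituted carbon at terminal nitrogen path, 21.8 kcal/mol. On the size of the separation, the blind forecast of 3.0 kcal/mol for the gap by which the substituted carbon at terminal nitrogen path would lie below the other, both barriers taken in electronic energy above the separated molecules at ωB97M-V/def2-TZVP//B3LYP-D3(BJ)/def2-SVP in the gas phase, came out 5.4 kcal/mol too large.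

In the calculation, the substituted carbon at substituted nitrogen path is favoured over the substituted carbon at terminal nitrogen path, of the paths computed. Stated as a difference, the barrier in electronic energy above the separated molecules at ωB97M-V/def2-TZVP//B3LYP-D3(BJ)/def2-SVP in the gas phase of the substituted carbon at terminal nitrogen path lies 2.4 kcal/mol above that of the substituted carbon at substituted nitrogen path. The products come next. The reaction energy in electronic energy between the separate, relaxed molecules of the two sides at ωB97M-V/def2-TZVP//B3LYP-D3(BJ)/def2-SVP in the gas phase on the substituted carbon at substituted nitrogen path, -33.0 kcal/mol, and that on the substituted carbon at terminal nitrogen path, -33.3 kcal/mol, are about the same.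

Attention then passes to the transition states themselves, and one term needs fixing here: by bond order is meant the Wiberg bond order in the IAO basis, by charge the IAO charge, at B3LYP-D3(BJ)/def2-SVP. How far have the forming bonds come at each saddle point? The mean share of their change in bond order that the two forming bonds have made at the transition state of the substituted carbon at substituted nitrogen path, 31%, and that at the transition state of the substituted carbon at terminal nitrogen path, 33%, are about the same, and the transition state is early in both paths. Synchronicity is the next quantity to compare. The synchronicity at the transition state of the substituted carbon at substituted nitrogen path, 0.82, is smaller than that at the transition state of the substituted carbon at terminal nitrogen path, 0.95.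

The charges on the reacting atoms complete the comparison. The two outer azide nitrogens of the terminal-nitrogen saddle point are N6 with a charge of -0.22 e at the transition state of the substituted carbon at terminal nitrogen path and N7 with a charge of -0.14 e. The alkene carbons there are C3 with a charge of -0.23 e and C4 with a charge of 0.03 e. The corresponding azide nitrogens on the rival path are N6 with a charge of -0.24 e at the transition state of the substituted carbon at substituted nitrogen path and N7 with a charge of -0.11 e. Its alkene carbons are C4 with a charge of 0.11 e and C3 with a charge of -0.30 e. Set beside each other, the charge on N7 at the transition state of the substituted carbon at substituted nitrogen path, -0.11 e, is more positive than that at the transition state of the substituted carbon at terminal nitrogen path, -0.14 e.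

One further pair of barriers comes from the method that supplied the geometries. The barrier in electronic energy above the separated molecules at B3LYP-D3(BJ)/def2-SVP in the gas phase on the substituted carbon at terminal nitrogen path, 14.4 kcal/mol, is higher than that on the substituted carbon at substituted nitrogen path, 11.9 kcal/mol.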